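Which bonds have to be made and which are lost, named by their atom labels, in the step `O=[C:1]=[CH:7]C(F)(F)F.O=[C:8]=[CH:9]C(F)(F)F>>O=[C:1]1[C@@H:7](C(F)(F)F)[C:8](=O)[C@@H:9]1C(F)(F)F`?

As drawn, from left to right, this step is a [2+2] cycloaddition of two ketenes to a cyclobutane-1,3-dione.

Two new carbon-carbon bonds have to be made: C7-C8 joins the terminal carbon of one ketene to the central carbon of the other, and C1-C9 joins the remaining central and terminal carbons. No atom parts from any other atom. Instead, the double bond C7-C1 drops to a single bond, and the double bond C9-C8 drops to a single bond.

The left side holds two molecules of one and the same ketene, `O=[C:1]=[CH:7]C(F)(F)F` and `O=[C:8]=[CH:9]C(F)(F)F`, which differ in their labels alone. C1 and C8 are the central ketene carbons, each with a carbon-oxygen double bond. C7 and C9 are the terminal ketene carbons, each bearing one hydrogen and a trifluoromethyl group.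

The right side holds one molecule, `O=[C:1]1[C@@H:7](C(F)(F)F)[C:8](=O)[C@@H:9]1C(F)(F)F`. Its ring has four carbon atoms. C1 and C8 stand opposite each other in that ring as ketone carbons, with C7 and C9 between them. C7 and C9 are drawn as stereocentres in the product, each with its configuration specified.

Energies, geometries and harmonic frequencies alike come from B3LYP-D3(BJ)/def2-SVP, gas phase; both reaction energies are differences between the separate, relaxed molecules of the two sides, product side less reactant side; the class is one in which two molecules become one; each species counts as an ideal gas at 1 atm, 298.15 K.

In electronic energy the reaction energy is -23.6 kcal/mol, in free energy -7.1 kcal/mol: this step's correction comes to +16.5 kcal/mol.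

The entropy term alone comes to +14.0 kcal/mol: the product is one molecule where two moved and turned freely, and that motion is now vibration; the remaining +2.5 kcal/mol of the correction comes from zero-point energy and thermal enthalpy.

For the 22,021 computed steps of whatever class in which two molecules become one, the largest with 28 non-hydrogen atoms, the correction has a median of +18.1 kcal/mol, and four in five lie between +16.1 kcal/mol and +19.7 kcal/mol; for a step whose class is not counted, that gives: electronic reaction energy plus 18.1 kcal/mol, margin 2.0 kcal/mol. That count is mostly of cycloadditions, though, and a whole class of any kind can lie outside its margin, often at about 15 kcal/mol.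

In this class by itself 52 steps are counted: a median correction of +16.6 kcal/mol, with four in five from +15.8 kcal/mol to +17.3 kcal/mol; the step told here stands inside that range.

With the class known, add 16.6 kcal/mol to a further step's electronic reaction energy to get the one in free energy, with a margin of 0.8 kcal/mol, that range's farthest reach from its median; the two margins come from how far the corrections scatter; the error of the level itself is in neither.

Here the rule by the count of molecules yields -5.5 kcal/mol and the calculation -7.1 kcal/mol: a gap of 1.6 kcal/mol, inside that rule's margin of 2.0 kcal/mol.

By the class's rule the estimate is -23.6 kcal/mol plus 16.6 kcal/mol, or -7.0 kcal/mol: a gap of 0.1 kcal/mol to the computed -7.1 kcal/mol, inside that rule's margin of 0.8 kcal/mol; here the class's rule comes nearer.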